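I look at `C[N:4]1[C@H](C)c2cc([nH]c2[C@@H](C1)C)C=C(C#N)C#N.[CH3:9][Cl:2]>>C[C@@H]1C[N+:4]([CH3:9])(C)[C@@H](c2c1[nH]c(c2)C=C(C#N)C#N)C.[Cl-:2]` and name two bonds: N4-C9 forms and C9-Cl2 breaks. As drawn, the step is a halide displacement at carbon by a tertiary amine. I read the drawing. In the reactants N4 carries three carbons and no formal charge. In the products N4 carries four carbons and a positive formal charge, and Cl2 stands alone as chloride. C9 is the methyl carbon, bonded to Cl2 on the left of the arrow and to N4 on the right. The two cyano groups appear on both sides, untouched.

Now my questions. How high is the saddle point? In which kind of energy do I quote it? From which zero do I count it? I commit to one convention: the zero is the isolated molecules, in gas-phase electronic energy, save where noted. The source of both geometries and energies is OrbMol v2 (a neural network potential). Under that convention I take a barrier of 28.0 kcal/mol in electronic energy above the separate molecules as my base number. The barrier is that of a single initial conformer.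

Next I step from bare electronic energy to free energy. The treatment of low modes after Grimme gives each vibration an entropy between that of a harmonic oscillator and that of a free rotor, the softer the vibration the closer to the rotor, while zero-point energy and enthalpy stay harmonic. In free energy (1 atm, 298 K, low modes after Grimme), the barrier from the isolated molecules lies 13.3 kcal/mol higher than in electronic energy. My second number for this saddle point is a barrier of 41.3 kcal/mol in free energy above the separate molecules.

Now the zero. I have two partners on the left of the arrow. Which zero do I take for them? The other zero puts the saddle point at a barrier of 31.2 kcal/mol in electronic energy above the complex of the two partners. The electronic barrier is 3.2 kcal/mol higher from the complex of both partners than from the separate molecules. I keep that zero, switch the kind of energy, and write down a barrier of 34.2 kcal/mol in free energy above the complex of both partners. The potential imitates ωB97M-V/def2-TZVPD.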